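Let us start with what the forecaster could see, and what not. It could see the drawn structures, the list of bonds that change, and the question put to it; it saw no energy, no length and no bond order from the calculation. On the board we have `C[CH2:8][CH:9](N)[O:1][CH:3]=O`, and on the other side `N[CH:9]=[O:1]` and `C[CH2:8][CH:3]=O`. Reading the labels: C9 carries the amino group, the ethyl chain through C8, and O1. O1 in turn is tied to the formyl carbon C3. To reach the two products, C8-C3 forms, C9-C8 breaks and C3-O1 breaks. The four atoms C9, O1, C3 and C8 make up the ring through which all this passes, and C8 is the atom that is handed across.

Now the reasoning from the structures alone. The forecaster reasoned that a saturated carbon could not bond well to two partners at once in a four-centre arrangement. It therefore expected C8 to be distant from both C9 and C3 at the saddle point, and it expected that the stabilisation of the products would not yet be felt there. The forecaster thought the nitrogen lone pair might push electrons toward the breaking bond, and it thought the formyl carbon could take up the migrating group. In the forecaster's view these helps would not outweigh the geometric penalty of the ring, so the barrier should be high. For the geometry, the forecaster pictured a carbon-oxygen bond that would be clearly stretched yet not gone, and it expected the new carbon-carbon bond to be still long. From that it concluded that the saddle point should sit centrally on the path.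

We turn to the optimised saddle point and walk round the ring, starting with the new carbon-carbon contact. The calculation finds a C8-C3 distance of 2.10 Å at the transition state, against a C8-C3 distance of 1.50 Å at the product end of the path. The blind forecast of 2.15 Å for C8-C3 at the transition state is 0.05 Å longer than the calculated value and counts as a hit.

Next comes the bond that C8 is leaving. It starts from a C9-C8 distance of 1.54 Å at the reactant end of the path, and the saddle point has a C9-C8 distance of 2.29 Å at the transition state.

Then the ester link between the formyl carbon and O1. In the computed structures we read a C3-O1 distance of 1.33 Å at the reactant end of the path and a C3-O1 distance of 1.53 Å at the transition state. On this length: the forecast of 1.85 Å for C3-O1 is 0.32 Å longer than the calculated value.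

Lengths are one measure; how far has each bond come in its bonding? A word on terms before we go on: by bond order is meant the Wiberg bond order in the IAO basis, by charge the IAO charge, at B3LYP-D3(BJ)/def2-SVP. For the departing bond, C9-C8 stands at 71% of its change in bond order at the transition state. For the arriving one, C8-C3 stands at 41% of its change in bond order, and for the ester link, C3-O1 stands at 40% of its change in bond order. Over the set, on average the three forming and breaking bonds stand at 50% of their change in bond order. As to where the saddle point lies on the path, the blind forecast that the transition state would be central holds: the saddle point is central.

The migrating carbon deserves a look of its own. The charges put -0.25 e on C8 at the reactant end of the path and -0.40 e on C8 at the transition state. The vibration that carries the molecule over the top has a single imaginary frequency of 645i cm-1, and within that motion C8-C3 makes up 48% of the stretching of the three forming and breaking bonds in the imaginary mode.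

What remains is the height of the climb. Our convention for energies: unless something else is named, an energy here is an electronic energy at ωB97M-V/def2-TZVP on geometries from B3LYP-D3(BJ)/def2-SVP in the gas phase, and a barrier is counted from the minimum at the reactant end of the path. For this four-centre transfer of the ethyl group the calculation gives a barrier of 74.8 kcal/mol in electronic energy above the minimum at the reactant end of the path at ωB97M-V/def2-TZVP//B3LYP-D3(BJ)/def2-SVP in the gas phase. Set against that number, the blind forecast of 58.0 kcal/mol for the barrier in electronic energy above the minimum at the reactant end of the path at ωB97M-V/def2-TZVP//B3LYP-D3(BJ)/def2-SVP in the gas phase lies 16.8 kcal/mol under the calculated value.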